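The groups on and next to the reacting atoms can be read straight off the labelled reaction, `CCO[C:8]1=[CH:9][C@@H:3](c2ccccc2)[S:7](=O)(=O)[CH2:5]1>>CCO[C:8](/[CH:9]=[CH:3]\c1ccccc1)=[CH2:5].O=[S:7]=O`. C3 bears a phenyl group and one hydrogen, C9 bears one hydrogen, C8 bears an ethoxy group through its oxygen, and C5 is a methylene carbon with two hydrogens. S7 carries two oxo oxygens and is bonded to both C3 and C5. The step drawn here, read from left to right, is a cheletropic loss of sulfur dioxide from a 3-sulfolene to a diene.

The reactant `CCO[C:8]1=[CH:9][C@@H:3](c2ccccc2)[S:7](=O)(=O)[CH2:5]1` is a five-membered ring of four carbons and one sulfur, running C8, C9, C3, S7, C5 and back to C8. Its one ring double bond joins C8 and C9, so the ethoxy group stands on an alkene carbon and the phenyl group on a saturated carbon bonded to sulfur. C3 is the one stereocentre of the molecule, and the drawing specifies its configuration. The two carbons bonded to sulfur carry different substituents: C3 is a benzylic methine carbon, and C5 is a methylene carbon between S7 and C8.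

Two bonds break in this step, C3-S7 and C5-S7, and S7 departs with its two oxygens as sulfur dioxide, `O=S=O`. The four carbons C3, C9, C8 and C5 stay linked in one chain. C3-C9 rises to a double bond, C8-C5 rises to a double bond, and C9-C8 drops to a single bond. The product `[CH2:5]=[C:8](/[CH:9]=[CH:3]\c1ccccc1)OCC` is an open-chain diene, drawn with the phenyl group and C8 cis across the new C3-C9 double bond; the new C8-C5 double bond ends in a methylene group, and C8 keeps the ethoxy group.

The geometries come from B3LYP-D3(BJ)/def2-SVP; the barriers, electronic energies in the gas phase, count from the reactant at its lowest located minimum. From M06-2X/def2-TZVP to ωB97M-V/def2-TZVP this step's barrier goes from 32.7 kcal/mol to 34.9 kcal/mol: by +2.2 kcal/mol. The 477 steps of its class computed alike show +2.1 kcal/mol in the median for that change, eight of ten between +1.7 kcal/mol and +2.7 kcal/mol: this step lies inside that span. A next step of this class computed alike: its barrier at M06-2X/def2-TZVP plus the class's median, give or take 0.6 kcal/mol, is what to expect at ωB97M-V/def2-TZVP: it held in eight of ten or more of these steps. Held against this step: the sum, 34.8 kcal/mol, lies 0.1 kcal/mol from the barrier at ωB97M-V/def2-TZVP, 34.9 kcal/mol: inside the allowance.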